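I start with what is drawn. The methyl member is `C=[CH:6][C:4](=[O:5])[C:9](C)=[C:8](N)N`, and it goes to `C=[CH:6][C:8](N)(N)[C:9](C)=[C:4]=[O:5]`. The amino member is `C=[CH:6][C:4](=[O:5])[C:9](N)=[C:8](N)N`, and it goes to `C=[CH:6][C:8](N)(N)[C:9](N)=[C:4]=[O:5]`. A vinyl group hangs on the carbonyl carbon C4 through C6. C8 carries two amino groups in both members. C9 sits between C4 and C8. C4-C6 breaks. C8-C6 forms. The vinyl group moves across, and the carbonyl end is drawn as a ketene in the product.

What is changed? Only the group on C9: methyl in one case, amino in the other. C9 is bonded to C4 and to C8. It takes no new bond to C6 itself. It stands next to C8, which does, and to C4, which loses its bond to C6.

Now the view from the structures alone. The forecaster pictured positive character on C8 at the transition state, alike in both members. It reasoned that the matching negative character would spread over C9, C4 and O5. A lone pair from an amino group on C9 should sit badly beside that charge, whereas a methyl group should tolerate it. The forecaster argued that the amino group on C9 would also stabilise the starting material through conjugation with the carbonyl, and that this would be partly lost on the way to the ketene, but the premise is mistaken: only the amino groups on C8 can donate their lone pairs into the carbonyl. The forecaster expected the methyl member to have the lower barrier, by a moderate margin.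

I need energies, and the convention comes with them: the level is ωB97M-V/def2-TZVP//B3LYP-D3(BJ)/def2-SVP in the gas phase and the energies are given in electronic energy, unless something else is named; a barrier is counted from the minimum at the reactant end of the path. On which member: the blind forecast that the methyl member would have the lower barrier holds: the barrier in electronic energy above the minimum at the reactant end of the path at ωB97M-V/def2-TZVP//B3LYP-D3(BJ)/def2-SVP in the gas phase for the methyl member, 63.2 kcal/mol, is lower than that for the amino member, 68.5 kcal/mol. The blind forecast of 4.0 kcal/mol for the gap by which the methyl member would lie below the other, both barriers taken in electronic energy above the minimum at the reactant end of the path at ωB97M-V/def2-TZVP//B3LYP-D3(BJ)/def2-SVP in the gas phase, came out 1.3 kcal/mol too small, which counts as a hit. From one member to the other, the barrier in electronic energy above the minimum at the reactant end of the path at ωB97M-V/def2-TZVP//B3LYP-D3(BJ)/def2-SVP in the gas phase of the amino member lies 5.3 kcal/mol above that of the methyl member.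

Next I look at the two transition states. On terms, the bond orders are of Wiberg's kind, in the IAO basis and the charges are IAO charges, at B3LYP-D3(BJ)/def2-SVP. For the position along the path, the transition state is central in both members. I ask about C8-C6, C4-C6 and C6 in one go, and the calculation finds that the two members are about the same in the share of its change in bond order that C8-C6 has made, the share of its change in bond order that C4-C6 has made and the charge on C6, all at the transition state. The two ring carbons beside C9 come next. The methyl member shows C4 with a charge of 0.34 e at the transition state of the methyl member and C8 with a charge of 0.32 e. The amino member shows C4 with a charge of 0.32 e at the transition state of the amino member and C8 with a charge of 0.30 e.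

Where does the step end? At the product side, the reaction energy in electronic energy between the minima at the two ends of the path at ωB97M-V/def2-TZVP//B3LYP-D3(BJ)/def2-SVP in the gas phase for the amino member, 25.1 kcal/mol, is higher than that for the methyl member, 19.6 kcal/mol.

I finish with the geometry's own level. There the computed value is a barrier for the methyl member of 61.4 kcal/mol in electronic energy above the minimum at the reactant end of the path at B3LYP-D3(BJ)/def2-SVP in the gas phase. Its counterpart is a barrier for the amino member of 67.5 kcal/mol in electronic energy above the minimum at the reactant end of the path at B3LYP-D3(BJ)/def2-SVP in the gas phase.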